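How high is the barrier for this step? Here is the drawing: `[Rh+2:4]<-1<-2<-3<-4(<-[n:2]5c(c(C#N)c(nc5N5CCc6c(cccc6)C5)O)-c5[cH:5]cc(cc5)C)(<-[c]5(C)[c-]4(C)[c]1(C)[c]2(C)[c]53C)[O:1]C(=[O:6])C>>[Rh+2:4]<-1<-2<-3<-45(<-[n:2]6c(c(c(O)nc6N6CCc7c(C6)cccc7)C#N)-c6[c:5]5cc(cc6)C)(<-[c]5(C)[c]4(C)[c-]3(C)[c]1([c]52C)C)<-[O:1]=C(C)[OH:6]` What happens here is a carbon-hydrogen cleavage at rhodium in which a bound carboxylate takes the hydrogen. Arrows in the drawing mark atoms through which ligands lend electrons to the metal, and neighbouring carbons with arrows are held side-on as one unit. A neural network potential named OrbMol v2 produced the energies and coordinates. The ligands of Rh4 at the start include pentamethylcyclopentadienyl and acetate, with O1 on the metal and O6 as the free oxygen of the acetate. N2 sits in a pyrimidine ring that carries a cyano group and a hydroxyl group, and the aryl ring holding C5 hangs off the carbon beside N2. The drawing omits it, but at the start C5 is in contact with Rh4. By the drawing, Rh4-C5 and H5-O6 form, and C5-H5 breaks, which closes a five-membered ring through Rh4, N2 and C5.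

The forecaster, given the structures, the kind of step and a remark on the starting form, and no number, began from how organised the start already looked: N2 held the metal, the aryl ring had swung towards it, and O6 pointed at H5. With much of the usual pre-arrangement already paid for, it expected a modest barrier. It reasoned that the electron-rich ring would dull the metal's electrophilicity, while the overall positive charge would keep it acidic enough to polarise C5-H5, and that an acetate in the gas phase, with nothing around to hold it back, would be a strong base. Against that it set the electron-poor pyrimidine, a weaker donor, whose crowded neighbour twists the aryl ring and makes closing the flat metallacycle cost some strain, and these pushed its estimate up. It pictured the saddle as the familiar six-membered arrangement, with the metal-carbon bond nearly formed, the carbon-hydrogen bond stretched and the proton partway to O6. For the product it counted a strong rhodium-aryl bond and acetic acid kept on the metal through O1, and it judged the step close to thermoneutral, slightly downhill with the chelate firmly closed.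

Now the numbers. OrbMol v2 approximates ωB97M-V/def2-TZVPD, and a small network taught at that level on similar steps corrected the electronic energies. The whole holds a single positive charge in all, and the counterion was left out. Values are gas-phase electronic energy, counted from the starting minimum. The step climbs to a saddle point 10.0 kcal/mol above the start. The barrier rests on a single starting conformer. The barrier is counted from the form with one free carboxylate arm, not from the chelate. The guess for the barrier, 11.0 kcal/mol, ended up 1.0 kcal/mol too high. Zero-point energy is missing from the electronic energies, and a hydrogen moves in this step. The second minimum sits 10.6 kcal/mol below the first, and the product form faces a return barrier of 20.6 kcal/mol. The guess of -2.0 kcal/mol for the end minus the start turned out 8.6 kcal/mol too high.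

On to the geometry. Rh4-C5 is 2.19 Å at the saddle point, against 2.58 Å in the reactant form and 2.01 Å in the product form. The guess for Rh4-C5 at the saddle, 2.18 Å, came out 0.01 Å too short. In the reactant form C5-H5 is 1.09 Å, at the saddle point 1.33 Å. The guess for C5-H5 at the saddle, 1.36 Å, was 0.03 Å too long. H5-O6 is 1.31 Å in the transition state and 0.98 Å in the product form, and the angle C5-H5-O6 measures 168° in the transition state. Rh4-O1 goes from 2.07 Å in the reactant form to 2.13 Å at the saddle point and to 2.19 Å in the product form. The angle N2-Rh4-C5 is 76° in the transition structure and 78° in the product form, and at the saddle point the angle O1-Rh4-C5 comes to 93°. The earlier and later steps of the cycle were left out.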